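Let us read the groups off the board: `COC(=O)[c:10]1[n:11][cH:2][cH:9][n:1][n:7]1.C[Se][CH:3]=[CH2:6]>>COC(=O)[C@:10]12[N:11]=[CH:2][C@H:9]([N:1]=[N:7]1)[C@H:3]([Se]C)[CH2:6]2`. C10 carries the ester group and sits between two ring nitrogens, N11 and N7, in a six-membered ring with three nitrogens. C9, the other ring carbon that reacts, carries a hydrogen and has N1 beside it. On the alkene, C3 carries the selenium with its methyl group, and C6 is a methylene end.

The step drawn here, read from left to right, is a Diels-Alder reaction of an azine with an alkene.

Two bonds form, C10-C6 and C9-C3. C6-C3 drops to a single bond, and so do C10-N7 and N1-C9. N7-N1 rises to a double bond, and in the product N11-C2 is a double bond as well.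

So we have two questions on the board. How high is the barrier of this step? And when we say "the barrier", which number do we mean: how far apart do the kinds of energy place one and the same saddle point?

To begin, the level is ωB97M-V/def2-TZVP//B3LYP-D3(BJ)/def2-SVP in the gas phase and the energies are given in electronic energy, unless something else is named; a barrier is counted from the separated molecules. The saddle point stands at a 17.8 kcal/mol barrier in electronic energy above the separated molecules at ωB97M-V/def2-TZVP//B3LYP-D3(BJ)/def2-SVP in the gas phase.

Now we walk through the kinds of energy, one at a time. With the zero-point energy included, we have a 19.3 kcal/mol barrier in electronic energy with zero-point energy above the separated molecules at ωB97M-V/def2-TZVP//B3LYP-D3(BJ)/def2-SVP in the gas phase. Enthalpy comes next, and here we write down an 18.5 kcal/mol barrier in enthalpy above the separated molecules at ωB97M-V/def2-TZVP//B3LYP-D3(BJ)/def2-SVP in the gas phase. Going from electronic energy to enthalpy at B3LYP-D3(BJ)/def2-SVP in the gas phase moves the barrier, counted from the separated molecules, by 0.7 kcal/mol, which counts as about the same.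

The activation quantity that enters a rate expression is the difference between the transition state and the reactants at a given temperature and standard state, thermal motion included.

In the harmonic treatment, the saddle point stands at a 33.1 kcal/mol barrier in free energy (harmonic, 1 atm) above the separated molecules at ωB97M-V/def2-TZVP//B3LYP-D3(BJ)/def2-SVP in the gas phase. Going from electronic energy to free energy (harmonic, 1 atm) at B3LYP-D3(BJ)/def2-SVP in the gas phase raises the barrier, counted from the separated molecules, by 15.3 kcal/mol.

Now we change the treatment of the low modes. That brings us to a 33.6 kcal/mol barrier in free energy (low modes after Grimme, 1 atm) above the separated molecules at ωB97M-V/def2-TZVP//B3LYP-D3(BJ)/def2-SVP in the gas phase.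

The standard state is the last thing we change. The harmonic treatment then gives a 31.2 kcal/mol barrier in free energy (harmonic, 1 M) above the separated molecules at ωB97M-V/def2-TZVP//B3LYP-D3(BJ)/def2-SVP in the gas phase. Its partner with the other treatment of the low modes is a 31.7 kcal/mol barrier in free energy (low modes after Grimme, 1 M) above the separated molecules at ωB97M-V/def2-TZVP//B3LYP-D3(BJ)/def2-SVP in the gas phase.

Where does the step lead? The path shows a -8.1 kcal/mol reaction energy in electronic energy between the minima at the two ends of the path at B3LYP-D3(BJ)/def2-SVP in the gas phase. It also shows a -15.2 kcal/mol reaction energy in electronic energy between the minima at the two ends of the path at ωB97M-V/def2-TZVP//B3LYP-D3(BJ)/def2-SVP in the gas phase.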